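Which groups sit at the reacting atoms of `C=C/[CH:9]=[N+:1](/C)[O-:7].FC(F)(F)[N:6]=[CH2:2]>>C=C[C@@H:9]1[N:1](C)[O:7][N:6](C(F)(F)F)[CH2:2]1`? A vinyl group stands on C9, the carbon end of the nitrone, and a methyl group stands on N1, its middle atom. In the imine, a trifluoromethyl group stands on N6, and C2 is a methylene end.

The step drawn here, read from left to right, is a 1,3-dipolar cycloaddition of a nitrone to an imine.

This way round is one of two ways in which these two partners could add; calculation alone does not settle which way such partners take in an experiment.

What is each molecule on the reactant side? The nitrone `C=C/[CH:9]=[N+:1](/C)[O-:7]` has a double bond between C9 and N1. N1 carries a formal positive charge, and O7, singly bonded to N1, carries a formal negative charge. The imine `FC(F)(F)[N:6]=[CH2:2]` has its double bond between C2 and N6.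

What stands on the product side? There is one molecule, `C=C[C@@H:9]1[N:1](C)[O:7][N:6](C(F)(F)F)[CH2:2]1`, and it has a five-membered ring. The ring runs through C9, N1, O7, N6 and C2.

Which bonds are new? Two bonds form: C9-C2 joins the carbon of the nitrone to the carbon of the imine, and O7-N6 joins the oxygen of the nitrone to the nitrogen of the imine.

What is gone? C9-N1 drops to a single bond, and C2-N6 drops to a single bond. The formal charges on N1 and O7 are gone as well.

What does C9 become? In the product it is a stereocentre, with the configuration as drawn.

Throughout this class two molecules become one; the level is B3LYP-D3(BJ)/def2-SVP in the gas phase, for geometries and harmonic frequencies too; each reaction energy is the difference between the separate, relaxed molecules of the two sides: what the product side has, less what the reactant side has; each species counts as an ideal gas at 1 atm, 298.15 K.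

This step has an electronic reaction energy of 8.9 kcal/mol; in free energy it stands at 25.3 kcal/mol: a correction of +16.4 kcal/mol.

Two molecules end as one, so free motion has turned into vibration: the entropy term alone comes to +14.4 kcal/mol; beside the entropy term stands +2.0 kcal/mol of zero-point energy and thermal enthalpy.

Over 22,021 computed steps of every class in which two molecules become one (up to 28 non-hydrogen atoms), the median correction is +18.1 kcal/mol, four in five from +16.1 kcal/mol to +19.7 kcal/mol; for a step whose class is not counted, that gives: electronic reaction energy plus 18.1 kcal/mol, margin 2.0 kcal/mol. That count is mostly of cycloadditions, though, and a whole class of any kind can lie outside its margin, often at about 15 kcal/mol.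

In this one class 73 steps are counted: median correction +17.6 kcal/mol, four fifths of them between +17.0 kcal/mol and +18.6 kcal/mol; this step's own correction lies under that range.

The finer rule puts the reaction energy in free energy of a further step of the class at its electronic reaction energy plus 17.6 kcal/mol, margin 1.0 kcal/mol, as far as that range reaches from the median; neither margin says how accurate a reaction energy is at this level: each measures the spread of the correction.

On this step, by the count of molecules alone, 8.9 kcal/mol plus 18.1 kcal/mol gives 27.0 kcal/mol, 1.7 kcal/mol from the computed 25.3 kcal/mol: inside the count's margin of 2.0 kcal/mol.

Worked with the class's median, 8.9 kcal/mol plus 17.6 kcal/mol comes to 26.5 kcal/mol, 1.2 kcal/mol from the computed 25.3 kcal/mol, outside the class's margin of 1.0 kcal/mol; the nearer estimate is the class's.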